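Take this step, and keep it in front of you: `C[C:8]#[N+:5][S-:7].COC(=O)O[CH:9]=[C:4](C)C>>COC(=O)O[C@@H:9]1[S:7][N:5]=[C:8](C)[C:4]1(C)C`. Which bonds have to change? C8-C4 is a new bond, and so is S7-C9. Does anything break outright? No. The other two changes are changes of order: C4-C9 drops to a single bond, and C8-N5 goes from the triple bond drawn on the left to the double bond drawn on the right.

Now look at who carries what. One molecule has a positive formal charge on N5, a negative one on S7 and a methyl group on C8. The other has the double bond C4-C9, with two methyl groups on C4 and the oxygen of a carbonate group on C9. Walk around the drawn product and you pass S7, N5, C8, C4 and C9, then come back to S7. That product holds a five-membered ring.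

As drawn, from left to right, this step is a 1,3-dipolar cycloaddition of a nitrile sulfide to an alkene.

What is still open? How high is the barrier of this step? And when somebody quotes you a height, what exactly are you being told? The same saddle point can be quoted with several different numbers, all correct. So ask of each number four things: which kind of energy, counted from where, at which level, and in which medium.

Let us fix one convention to begin with. Barriers are counted from the separated molecules; unless something else is named they are given in electronic energy, in the gas phase, at ωB97M-V/def2-TZVP//B3LYP-D3(BJ)/def2-SVP. For this saddle point the calculation gives a barrier in electronic energy above the separated molecules at ωB97M-V/def2-TZVP//B3LYP-D3(BJ)/def2-SVP in the gas phase that comes to 13.2 kcal/mol.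

Now keep every geometry exactly where it is and change only the method that prices the energy. What happens to the number? The barrier in electronic energy above the separated molecules in the gas phase, always with the saddle point and the minima on both sides as optimised at B3LYP-D3(BJ)/def2-SVP, comes to 8.2 kcal/mol at B3LYP-D3(BJ)/def2-SVP, 19.2 kcal/mol at B3LYP/6-31G(d), 12.6 kcal/mol at M06-2X/6-311+G(d,p), 15.6 kcal/mol at ωB97X-D/def2-TZVP and 13.2 kcal/mol at ωB97M-V/def2-TZVP.

Next, measure these against the level that produced the geometries. Start at the second entry of that row. Going from B3LYP-D3(BJ)/def2-SVP to B3LYP/6-31G(d)//B3LYP-D3(BJ)/def2-SVP, in electronic energy in the gas phase, raises the barrier, counted from the separated molecules, by 11.0 kcal/mol. Take the next one along, and going from B3LYP-D3(BJ)/def2-SVP to M06-2X/6-311+G(d,p)//B3LYP-D3(BJ)/def2-SVP, in electronic energy in the gas phase, raises the barrier, counted from the separated molecules, by 4.5 kcal/mol. Take the one after that, and going from B3LYP-D3(BJ)/def2-SVP to ωB97X-D/def2-TZVP//B3LYP-D3(BJ)/def2-SVP, in electronic energy in the gas phase, raises the barrier, counted from the separated molecules, by 7.4 kcal/mol.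

So far the molecules have stood alone. Put a continuum around them, and how does the barrier respond? Going from the gas phase to a conductor-like polarizable continuum model of acetonitrile at B3LYP-D3(BJ)/def2-SVP, in electronic energy, raises the barrier, counted from the separated molecules, by 3.4 kcal/mol, and going from the gas phase to the SMD (solvation model based on density) continuum model of acetonitrile at B3LYP-D3(BJ)/def2-SVP, in electronic energy, raises the barrier, counted from the separated molecules, by 3.7 kcal/mol. And with the other solvent? Going from the gas phase to a conductor-like polarizable continuum model of toluene at B3LYP-D3(BJ)/def2-SVP, in electronic energy, raises the barrier, counted from the separated molecules, by 1.8 kcal/mol, and going from the gas phase to the SMD (solvation model based on density) continuum model of toluene at B3LYP-D3(BJ)/def2-SVP, in electronic energy, raises the barrier, counted from the separated molecules, by 2.9 kcal/mol.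

Where does the step lead, then? To the ring you traced a moment ago. The path has a -32.1 kcal/mol reaction energy in electronic energy between the minima at the two ends of the path at B3LYP-D3(BJ)/def2-SVP in the gas phase. The step shows a -43.6 kcal/mol reaction energy in electronic energy between the minima at the two ends of the path at ωB97M-V/def2-TZVP//B3LYP-D3(BJ)/def2-SVP in the gas phase.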